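On this drawing, two methyl groups sit on one ring carbon and an aryl group sits on another: `C[C:3]1(C)[O:4][CH:6]=[C:8]1c1cccc([N+](=O)[O-])c1>>C[C:3](C)=[C:8](c1cccc([N+](=O)[O-])c1)[CH:6]=[O:4]`. The starting material is a cyclic ether, a four-membered ring of three carbons and one oxygen with one carbon-carbon double bond inside the ring. C3 is the saturated ring carbon. It carries both methyl groups and is bonded to O4. On its other side O4 is bonded to C6, a ring carbon with one hydrogen. C6 is double-bonded to C8, and C8 closes the ring through its bond to C3. C8 bears the aryl group, a benzene ring with a nitro group in the meta position relative to C8. The bench chemist's eye goes to the ring oxygen, which links the carbon with the two methyl groups to the carbon with the hydrogen.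

O4-C3 breaks and the ring opens. O4-C6 rises to a double bond, and C6 now bears the aldehyde oxygen. C6-C8 drops to a single bond. C8-C3 rises to a double bond, and the product is an open-chain aldehyde whose new carbon-carbon double bond has no hydrogen on it.

The numbers of 58 reactions of our own computing, each, as drawn, a four-electron ring opening of a 2H-oxete, stand together on a card (a summary in numbers, counted over reactions of one class) of this reaction's class; without exception they start from 2H-oxete, 3-methyl-2H-oxete, or a 2,2-dimethyl-2H-oxete with a group at position 3. The setting: electronic energy, ωB97M-V/def2-TZVP//B3LYP-D3(BJ)/def2-SVP, the gas phase; a barrier is measured from the minimum at the reactant end of the path. The card's barriers have a median of 27.9 kcal/mol; eight of ten lie between 25.6 kcal/mol and 30.1 kcal/mol. For a member left out, the estimate by the others' median lies 1.4 kcal/mol from its calculated barrier on the mean; it comes within two kcal/mol for 76% of the members. This reaction's own estimate, made without it, is 28.0 kcal/mol. This reaction's calculated barrier is 27.8 kcal/mol. This reaction's barrier falls inside the span of eight of ten of the card's barriers. The estimate came out 0.2 kcal/mol too high, a miss smaller than the card's mean error of 1.4 kcal/mol. At the saddle point, O4-C3 measures 2.06 Å to 2.12 Å in eight of ten of the card's reactions, 2.09 Å by the card's estimate and 2.10 Å in the calculation.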